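Look at what sits on the reacting atoms: `C[C@@H:3]1[CH2:9][C@@H:8]2[CH:2]=[CH:4][C@H:5]1[CH:6]=[CH:7]2>>C[CH:3]=[CH2:9].[cH:8]1[cH:2][cH:4][cH:5][cH:6][cH:7]1`. A methyl group sits on C3, and C3 is joined to C5. Its neighbour C9 is a bare methylene, joined to C8. C5 and C8 are the two bridgeheads, and each of them touches both alkene arms, the C2-C4 double bond and the C6-C7 double bond. What has to go? C5-C3 breaks and C8-C9 breaks. You can see that C3-C9 gains double-bond character, and that C8, C2, C4, C5, C6 and C7 end up in the arene ring.

The step drawn here, read from left to right, is a retro-Diels-Alder loss of an alkene from a bicyclooctadiene to an arene.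

What would you forecast from the drawing alone? From the structures one would expect the new arene ring and the release of the bicyclic bridge to carry the step downhill. The forecaster reasoned that the forming ring would already ease the saddle point. It reasoned that stretching both bridge bonds in a single step could not be cheap. The forecaster judged that the methyl group on C3 should trim the climb only slightly.

So how high is the climb? First the convention: unless something else is named, an energy here is an electronic energy at ωB97M-V/def2-TZVP on geometries from B3LYP-D3(BJ)/def2-SVP in the gas phase, and a barrier is counted from the reactant at its lowest located minimum. The calculation gives a 35.5 kcal/mol barrier in electronic energy above the reactant at its lowest located minimum at ωB97M-V/def2-TZVP//B3LYP-D3(BJ)/def2-SVP in the gas phase. The blind forecast of 38.0 kcal/mol for the barrier in electronic energy above the reactant at its lowest located minimum at ωB97M-V/def2-TZVP//B3LYP-D3(BJ)/def2-SVP in the gas phase was 2.5 kcal/mol too high.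

Now change the kind of energy, step by step. Zero-point energy is the vibrational energy that a molecule keeps even in its lowest state. With that term included, you have a 32.9 kcal/mol barrier in electronic energy with zero-point energy above the reactant at its lowest located minimum at ωB97M-V/def2-TZVP//B3LYP-D3(BJ)/def2-SVP in the gas phase. Next comes a 33.2 kcal/mol barrier in enthalpy above the reactant at its lowest located minimum at ωB97M-V/def2-TZVP//B3LYP-D3(BJ)/def2-SVP in the gas phase. And free energy? There you find a 32.4 kcal/mol barrier in free energy (harmonic, 1 atm) above the reactant at its lowest located minimum at ωB97M-V/def2-TZVP//B3LYP-D3(BJ)/def2-SVP in the gas phase. Treat the low modes differently and you have a 32.5 kcal/mol barrier in free energy (low modes after Grimme, 1 atm) above the reactant at its lowest located minimum at ωB97M-V/def2-TZVP//B3LYP-D3(BJ)/def2-SVP in the gas phase. The standard state comes last, with a 32.4 kcal/mol barrier in free energy (harmonic, 1 M) above the reactant at its lowest located minimum at ωB97M-V/def2-TZVP//B3LYP-D3(BJ)/def2-SVP in the gas phase and a 32.5 kcal/mol barrier in free energy (low modes after Grimme, 1 M) above the reactant at its lowest located minimum at ωB97M-V/def2-TZVP//B3LYP-D3(BJ)/def2-SVP in the gas phase.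

Now keep the geometries and change the level. With the saddle point and the minima on both sides kept as optimised at B3LYP-D3(BJ)/def2-SVP, the barrier in electronic energy above the reactant at its lowest located minimum in the gas phase comes to 28.5 kcal/mol at B3LYP-D3(BJ)/def2-SVP, 32.6 kcal/mol at M06-2X/6-311+G(d,p), 34.4 kcal/mol at M06-2X/6-31G(d), 34.6 kcal/mol at PBE0-D3(BJ)/def2-SVP and 35.5 kcal/mol at ωB97M-V/def2-TZVP. Take the shifts one at a time: in electronic energy in the gas phase, the change from B3LYP-D3(BJ)/def2-SVP to M06-2X/6-311+G(d,p)//B3LYP-D3(BJ)/def2-SVP raises the barrier, counted from the reactant at its lowest located minimum, by 4.1 kcal/mol. Next, in electronic energy in the gas phase, the change from B3LYP-D3(BJ)/def2-SVP to M06-2X/6-31G(d)//B3LYP-D3(BJ)/def2-SVP raises the barrier, counted from the reactant at its lowest located minimum, by 5.9 kcal/mol. Likewise, in electronic energy in the gas phase, the change from B3LYP-D3(BJ)/def2-SVP to PBE0-D3(BJ)/def2-SVP//B3LYP-D3(BJ)/def2-SVP raises the barrier, counted from the reactant at its lowest located minimum, by 6.1 kcal/mol.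

What about a surrounding medium? Going from the gas phase to a conductor-like polarizable continuum model of acetonitrile at B3LYP-D3(BJ)/def2-SVP, in electronic energy, moves the barrier, counted from the reactant at its lowest located minimum, by 0.4 kcal/mol, which counts as about the same. Likewise, going from the gas phase to the SMD (solvation model based on density) continuum model of acetonitrile at B3LYP-D3(BJ)/def2-SVP, in electronic energy, moves the barrier, counted from the reactant at its lowest located minimum, by 0.1 kcal/mol, which counts as about the same. Going from the gas phase to a conductor-like polarizable continuum model of toluene at B3LYP-D3(BJ)/def2-SVP, in electronic energy, moves the barrier, counted from the reactant at its lowest located minimum, by 0.2 kcal/mol, which counts as about the same, and going from the gas phase to the SMD (solvation model based on density) continuum model of toluene at B3LYP-D3(BJ)/def2-SVP, in electronic energy, moves the barrier, counted from the reactant at its lowest located minimum, by 0.2 kcal/mol, which counts as about the same.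

Where does the step lead? The path ends with a -4.1 kcal/mol reaction energy in electronic energy between the minima at the two ends of the path at ωB97M-V/def2-TZVP//B3LYP-D3(BJ)/def2-SVP in the gas phase. The path also shows a -9.4 kcal/mol reaction energy in electronic energy between the minima at the two ends of the path at B3LYP-D3(BJ)/def2-SVP in the gas phase. The step shows a -1.9 kcal/mol reaction energy in electronic energy between the separate, relaxed molecules of the two sides at ωB97M-V/def2-TZVP//B3LYP-D3(BJ)/def2-SVP in the gas phase. The blind forecast of -21.0 kcal/mol for the reaction energy in electronic energy between the separate, relaxed molecules of the two sides at ωB97M-V/def2-TZVP//B3LYP-D3(BJ)/def2-SVP in the gas phase was 19.1 kcal/mol too low.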